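What happens to the atoms in this step, and how high is the climb: `CC(=O)Oc1cccc[c:4]1[O:1]/[C:8](C)=[N:6]/C>>CC(=O)Oc1cccc[c:4]1[N:6](C)[C:8](C)=[O:1]`?

Good question; let us begin with what the drawing tells us. On the left, O1 links the ring carbon C4 to C8. C8 carries a methyl group and a double bond to N6, and N6 carries a methyl group of its own. The ring carbon next to C4 bears the ester group, which stays untouched on the right-hand side. There, C4 is bonded to N6, and C8 has a double bond to O1. As drawn, from left to right, this step is a Chapman rearrangement. So C4-N6 forms and C4-O1 breaks, while C8-N6 drops to a single bond and O1-C8 rises to a double bond.

What would one expect from these structures alone? The forecaster pictured N6 attacking C4 as a nucleophile. It reasoned that N6, C8, O1 and C4 would have to close a tight array at the saddle. The ring should be disturbed there, and the ester group should give only weak help. The forecaster concluded that these burdens would all weigh on the barrier. It expected the saddle to lie near the middle of the path. It expected C4-N6 to change before C4-O1, and it pictured two distinguishable stages on that path.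

Now to the calculation. Throughout, energies are given in electronic energy at B3LYP-D3(BJ)/def2-SVP in the gas phase, unless something else is named, and a barrier is counted from the minimum at the reactant end of the path. Likewise, the charges are IAO charges and the bond orders are of Wiberg's kind, in the IAO basis. The atoms to watch are N6, C4 and O1: 1% into the stretch of the path in which the bonds change, the electronic energy at B3LYP-D3(BJ)/def2-SVP in the gas phase stands at 18.9 kcal/mol above the minimum at the reactant end of the path; C4-N6 is 2.22 Å long (bond order 0.06), C4-O1 is 1.42 Å long (0.94).

Where does the transition state lie? The transition state lies at 47% of the stretch of the path in which the bonds change. The blind forecast that the transition state would be central holds: judged by how far the bond changes have come, the transition state is central.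

How high does that saddle stand? The calculation gives a barrier of 39.7 kcal/mol in electronic energy above the minimum at the reactant end of the path at B3LYP-D3(BJ)/def2-SVP in the gas phase. Beside it stands a barrier of 40.0 kcal/mol in electronic energy above the minimum at the reactant end of the path at ωB97M-V/def2-TZVP//B3LYP-D3(BJ)/def2-SVP in the gas phase. The blind forecast of 38.0 kcal/mol for the barrier in electronic energy above the minimum at the reactant end of the path at B3LYP-D3(BJ)/def2-SVP in the gas phase was 1.7 kcal/mol too low, which counts as a hit. As for the shape of the path, the blind forecast that the path would run in two stages does not hold: the path has a single stage.

Do C4-N6 and C4-O1 change together or one after the other? C4-N6 reaches half of its change at 45% of the stretch of the path in which the bonds change. C4-O1 reaches half of its change at 53% of that stretch. The blind forecast that C4-N6 would change before C4-O1 along the path has the numbers leaning its way: they put C4-N6 ahead, though not by enough on every measure for a firm call.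

Look again at N6, C4 and O1 on the other side of the saddle: 73% into the stretch of the path in which the bonds change, the electronic energy at B3LYP-D3(BJ)/def2-SVP in the gas phase stands at 25.3 kcal/mol above the minimum at the reactant end of the path; C4-N6 is 1.60 Å long (bond order 0.84), C4-O1 is 1.93 Å long (0.22). The point at 73% of that stretch is not the path's end: its energy stands 44.7 kcal/mol above the minimum at the product end of the path. Over the whole path there is a reaction energy of -19.4 kcal/mol in electronic energy between the minima at the two ends of the path at B3LYP-D3(BJ)/def2-SVP in the gas phase.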